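`COCC[C@:9]1([Cl:7])[N:4]=[N:8]1`

A chlorine atom, Cl7, and a chain of two methylene groups capped by a methoxy group sit on C9, the one carbon of the reactant that carries bonds to nitrogen. C9 bears no hydrogen, and its two remaining bonds go to N4 and N8. The reaction as drawn is `COCC[C@:9]1([Cl:7])[N:4]=[N:8]1>>COCC[C:9][Cl:7].[N:4]#[N:8]`.

As drawn, from left to right, this step is a loss of dinitrogen from a diazirine to a carbene.

What does the reactant look like around its ring? The diazirine `COCC[C:9]1([Cl:7])[N:4]=[N:8]1` is a neutral molecule with a ring of three atoms: C9, N4 and N8. N4 and N8 are joined to each other by a double bond, and each has a single bond to C9. Neither nitrogen carries a substituent, a hydrogen or a formal charge. C9 has four neighbours: Cl7, N4, N8 and the methylene carbon of the chain.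

Where does the oxygen stand? It is unlabelled, with two methylene carbons between it and C9 and a methyl group on its other side. The chain and its methoxy end are drawn alike on both sides of the arrow, and none of their bonds is among those that change.

Which bonds change? C9-N4 and C9-N8 break, and two bonds break in all. N4-N8 is a double bond in the ring and a triple bond on the product side. One molecule gives two.

What is new in the products? N4 and N8 stand alone as dinitrogen, `N#N`. The carbene `COCC[C:9][Cl:7]` has no ring, and its C9 now bears only two neighbours, Cl7 and the chain.

In this class one molecule passes through the saddle point; level, geometries and harmonic frequencies: B3LYP-D3(BJ)/def2-SVP, gas phase; both barriers count from the reactant at its lowest located minimum. Zero-point energy is what a molecule's vibrations keep at absolute zero; a barrier takes in its change from starting point to saddle point. In electronic energy 34.1 kcal/mol, with zero-point energy 31.8 kcal/mol: this reaction's correction comes to -2.3 kcal/mol. In the 53 reactions counted for this class the median correction is -2.0 kcal/mol, four in five from -2.4 kcal/mol to -1.7 kcal/mol. Among these reactions a correction of -2.0 kcal/mol brought the electronic barrier to the one with zero-point energy, within a margin of 0.4 kcal/mol, in at least four cases in five. Here: 34.1 kcal/mol less 2.0 kcal/mol leaves 32.1 kcal/mol, against 31.8 kcal/mol computed: 0.3 kcal/mol apart, inside the margin.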